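`Fc1ccc([C:9]2=[C:8](Cl)[C:5](=[O:3])[C:2](=[O:6])[O:4]2)cc1>>[O+:6]#[C-:2].Fc1ccc([C:9](=[O:4])[C:8](Cl)=[C:5]=[O:3])cc1`

`Cl[C:8]1=[C:9](Br)[O:4][C:2](=[O:6])[C:5]1=[O:3]>>[O+:6]#[C-:2].Cl[C:8]([C:9](Br)=[O:4])=[C:5]=[O:3]`

As drawn, from left to right, either reaction is a loss of carbon monoxide from a furan-2,3-dione to an alpha-oxoketene.

A single change separates the two structures: the group on C9 is a 4-fluorophenyl ring in the 4-fluorophenyl member and a bromine atom in the bromo member. Everything else in the reactants is shared. Each reactant is a furan-2,3-dione, a five-membered ring of one oxygen atom and four carbon atoms. Around that ring, O4 is bonded to C2, which carries O6 as a carbonyl oxygen; C2 is bonded to C5, which carries O3 in the same way; C5 is bonded to C8, which bears a chlorine atom; C8 is doubly bonded to C9; and C9 closes the ring back to O4. In both members two bonds break, O4-C2 and C2-C5, and no bond forms between atoms that were apart. C2 departs with O6 as carbon monoxide, and C2-O6 rises to a triple bond. In the remaining chain, O4-C9 rises to a double bond, C8-C9 drops to a single bond and C5-C8 rises to a double bond. The varied group stands on C9, which is an end of neither breaking bond; C9 is bonded to O4, which is an end of O4-C2. The second product of each member is an open-chain alpha-oxoketene: C5 carries O3 as the ketene end, C8 bears the chlorine atom, and C9 is a carbonyl carbon bearing O4 and the varied group.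

Every barrier below is an electronic energy in the gas phase; the two barriers have one kind of zero: the reactant at its lowest located minimum; gaps of 1.0 kcal/mol or less are left uncalled; one set of geometries, from B3LYP-D3(BJ)/def2-SVP, serves both levels.

At M06-2X/def2-TZVP the barrier is 34.7 kcal/mol for the 4-fluorophenyl member and 23.4 kcal/mol for the bromo member; the bromo member's is the lower by 11.3 kcal/mol.

The 4-fluorophenyl member comes to a barrier of 33.0 kcal/mol at ωB97M-V/def2-TZVP, the bromo member to one of 22.6 kcal/mol; the bromo member's is the lower by 10.4 kcal/mol.

With the change of level the 4-fluorophenyl member's barrier moves by -1.7 kcal/mol and the bromo member's by -0.8 kcal/mol; the bromo member's barrier less the 4-fluorophenyl member's makes a gap of -11.3 kcal/mol before the change and of -10.4 kcal/mol after, a move of 0.9 kcal/mol.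

Among 345 counted pairs that 238 reactions of the class form, by size, the median move is 1.2 kcal/mol for a barrier and 0.2 kcal/mol for a gap, and eight gaps of ten move by 0.6 kcal/mol or less; where the gap is called at M06-2X/def2-TZVP, in 196 pairs, the order holds at ωB97M-V/def2-TZVP in 186, turns in none and is too close to call in 10; this pair is one of those counted.

Turning to a further pair of the class, carry the gap over from M06-2X/def2-TZVP to ωB97M-V/def2-TZVP unchanged and allow 0.6 kcal/mol, which covers eight cases of ten; a single barrier is another matter: its median move, 1.2 kcal/mol, is at least twice the gap's, 0.2 kcal/mol; the 0.6 kcal/mol comes from the spread of the gaps' moves and holds nothing of the error of either level.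

With 0.9 kcal/mol, the move of this pair's gap lies beyond the 0.6 kcal/mol that eight of ten keep; the pair's order holds: the bromo member has the lower barrier at M06-2X/def2-TZVP and at ωB97M-V/def2-TZVP.

How often such an estimate holds was counted on some computed cases of the class; for further cases it may hold less often.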